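In `COC(=O)[C@:8]12[C@H](C)[C@@H](Br)[C@H:2]([CH:6]=[CH:3]1)[O:4][C:5]2=O>>COC(=O)[C:8]1=[CH:3][CH:6]=[CH:2][C@H](Br)[C@H]1C.O=[C:5]=[O:4]` two bonds have to be broken, C8-C5 and C2-O4, and no two atoms that stand apart in the reactant have to be joined. The reactant `COC(=O)[C@:8]12[CH:3]=[CH:6][C@H:2]([O:4][C:5]1=O)[C@H](Br)[C@H]2C` is a bicycle with C8 and C2 as its bridgehead atoms, and the products are the six-membered ring `COC(=O)C1=CC=C[C@H](Br)[C@H]1C` and the small molecule `O=C=O`. The step drawn here, read from left to right, is a retro-Diels-Alder loss of carbon dioxide from the bicyclic adduct of a 2-pyrone and an alkene.

Three bridges of two atoms each run between C8 and C2 in the reactant. One is the double bond C3-C6, with C3 attached to C8 and C6 attached to C2. The second is the O4-C5 unit, with C5 attached to C8 and O4 attached to C2, and C5 also carries a carbonyl oxygen. The third is a pair of saturated carbons: the one bearing a methyl group is attached to C8, and the one bearing a bromine atom is attached to C2.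

With C8-C5 and C2-O4 broken, the bridge of O4 and C5 departs as one molecule, and O4-C5 rises to a double bond. In the six-membered ring that stays behind, C8-C3 rises to a double bond, C6-C2 rises to a double bond, and C3-C6 drops to a single bond. The ring of the product therefore holds a diene running from C8 through C3 and C6 to C2.

The reacting atoms differ in what they bear. C8 carries a methyl ester group on both sides of the arrow, and in the reactant its four neighbours are all carbons: C3, C5, the ester carbon and the methyl-bearing carbon. C2 carries one hydrogen, and its carbon neighbour outside the alkene bridge is the bromine-bearing carbon. C3 and C6 carry one hydrogen each. C8-C5 joins two carbons, while C2-O4 joins a carbon to an oxygen. The methyl-bearing and bromine-bearing carbons take part in neither breaking bond, and both are stereocentres in the reactant and in the product as drawn. The transition state has the s-cis shape: the non-reacting carbonyl group on C8 has its oxygen on the same side of its bond to C8 as the forming double bond C8-C3.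

How far a bond has come means the share that it has made of its change in Wiberg bond order between the path's two ends; energies are electronic, at B3LYP-D3(BJ)/def2-SVP, in the gas phase, counted from the minimum at the reactant end of the path. 31.2 kcal/mol is the barrier, -18.8 kcal/mol the reaction energy. The saddle point has C8-C5 at 1.89 Å (bond order 0.50) and C2-O4 at 2.07 Å (bond order 0.32). 55%: so far, on the mean, the two breaking bonds have come at the saddle point; over 246 steps of the class, computed alike, the median is 54%, and the middle eight tenths run from 53% to 55%: this step lies at the upper edge of that span, within a point of its end. Of these steps the half with a reaction energy of -9.5 kcal/mol or under has its saddle points at a median of 54%, the other half at 54%: within a point of each other: in this class the two halves do not part; this step is of the more downhill half. Beside two other classes computed alike, from the most downhill on, each with its median reaction energy and the median of how far the bonds have come at its saddle points: 127 steps of the kind a 1,2-shift of hydrogen in a singlet carbene: -55.2 kcal/mol, 48%; this step's own class, 246 steps: -9.5 kcal/mol, 54%; 162 steps of the kind a 1,3-shift of a silyl group from nitrogen to oxygen: +4.6 kcal/mol, 52%. Over the steps of this step's class the bond in C8-C5's place is the further along at the saddle point in 0 of every 100, the one in C2-O4's place in 100; in 0 the two are level or no call can be made; in this step C2-O4 is the further along. A next step of this step's class has one point to allow for around the class's median: eight of ten or more of its steps keep within that. On the same geometries the more reliable ωB97M-V/def2-TZVP gives this step a barrier of 38.3 kcal/mol and a reaction energy of -13.3 kcal/mol.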